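Here is the step as drawn, so read it slowly: `C[C@@]1(C=O)C[C@H:1]2[N:3]=[N:2][C@:4]1(C)[N:7]=[N:8]2>>C[C@@]1(C=O)C[CH:1]=[N:3][N:2]=[C:4]1C.[N:8]#[N:7]`. Start with the two bridgehead carbons, C1 and C4, and ask what each one carries. C1 bears a hydrogen, and its carbon neighbour is a methylene. C4 bears a methyl group, and its carbon neighbour is a quaternary carbon with a methyl group and an aldehyde group on it. So the two ends of the bicyclic structure differ in what they carry.

What joins those two ends? Three bridges of two atoms each: the methylene with the quaternary carbon, N3 with N2, and N8 with N7. Both nitrogen bridges are drawn with a double bond, and any two of the three bridges close a six-membered ring.

Which bridge leaves? The right-hand side tells you: N7 and N8 go off as a nitrogen molecule, while N2 and N3 remain in the organic product. C4-N7 breaks and N8-C1 breaks, so two bonds break, and no new pair of atoms becomes bonded.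

What does C4 do once its link to N7 is gone? It still has N2 as a neighbour, and C4-N2 rises to a double bond. The other end does the same: C1-N3 rises to a double bond. N3-N2, between them, drops to a single bond, and N7-N8 rises to a triple bond.

What is left, then? A single six-membered ring made of C4, N2, N3, C1, the methylene and the quaternary carbon. The methyl group stays on C4 and the hydrogen stays on C1. The aldehyde group and the methyl group on the quaternary carbon take no part in the list of changing bonds. C1 and C4 are stereocentres in the bicyclic reactant and are doubly bonded carbons in the product, so the quaternary carbon is the one stereocentre that remains.

How high is the barrier to this loss of the nitrogen molecule? Each number in a solvent rests on single points at the gas-phase geometries, in electronic energy at B3LYP-D3(BJ)/def2-SVP, and is set against the gas phase; the barrier is counted from the minimum at the reactant end of the path; up to 0.5 kcal/mol counts as about the same. The calculation finds a barrier of 9.5 kcal/mol in the gas phase. Acetonitrile raises the barrier by 0.1 kcal/mol in the conductor-like model and raises it by 0.4 kcal/mol in SMD: both count as about the same as in the gas phase. Toluene raises the barrier by 0.1 kcal/mol in the conductor-like model and raises it by 0.3 kcal/mol in SMD: both count as about the same as in the gas phase. Acetonitrile and toluene leave the barrier about where the other does, 0.0 kcal/mol apart, both in the conductor-like model. By charge is meant the IAO charge. The labelled atoms are the bridgehead carbons C1 and C4 and the four bridge nitrogens N2, N3, N7 and N8: at them C4-N7 and N8-C1 break, C4-N2 and C1-N3 rise to double bonds, N7-N8 rises to a triple bond, and N3-N2 drops to a single bond. At the transition state the labelled atoms bear about as much charge, signs aside, as at the reactant end of the path. In every 100 steps computed alike whose labelled atoms bear about as much charge, signs aside, at the transition state, acetonitrile in the conductor-like model lowers the barrier in 51, raises it in 16 and leaves it about the same in 33: this step belongs to the 33 with about the same barrier; in SMD acetonitrile leaves this step's barrier about the same.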